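`C=[C:4]=[C:3]=[CH:2][C:1](C)=O`

Four atoms make the ring at the saddle point: C1, C2, C3, C4. I start there. I write the reactant with its labels, `C=[C:4]=[C:3]=[CH:2][C:1](C)=O`. C1 is the carbonyl carbon of the acetyl group. It hangs on C2, the end of the cumulated chain that carries a hydrogen. C2 is doubly bonded to C3, C3 to C4, and C4 to a terminal methylene carbon.

Now the product, `C=[C:4]([C:3]#[CH:2])[C:1](C)=O`. The acetyl group sits on C4. So the acetyl group has moved along the chain. I commit to the bookkeeping. C1-C4 forms. C1-C2 breaks. C2-C3, drawn double in the reactant, is drawn triple in the product. C3-C4, drawn double in the reactant, drops to a single bond. The methylene carbon keeps its double bond to C4. The carbonyl group and its methyl group are drawn alike on both sides.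

One migrating carbon, two chain ends, one carbon between them. That closes the ring of four reacting atoms at the saddle point. Good.

Now I need an energy, and an energy needs a convention. I fix it once: what follows is electronic energy at B3LYP-D3(BJ)/def2-SVP in the gas phase wherever nothing else is named, with each barrier counted from the minimum at the reactant end of the path.

How high is the saddle point above the reactant minimum? For this acetyl shift the calculation finds an 80.3 kcal/mol barrier in electronic energy above the minimum at the reactant end of the path at B3LYP-D3(BJ)/def2-SVP in the gas phase. And where does the product end lie? The two minima are separated by a -1.3 kcal/mol reaction energy in electronic energy between the minima at the two ends of the path at B3LYP-D3(BJ)/def2-SVP in the gas phase.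

The saddle point and both minima were optimised at that level. Every other level is a single point on those structures. What does each one say about this same step? I take them by name.

I begin with the same basis set and no dispersion term. Here the step has an 82.1 kcal/mol barrier in electronic energy above the minimum at the reactant end of the path at B3LYP/def2-SVP//B3LYP-D3(BJ)/def2-SVP in the gas phase. As a difference, set against B3LYP-D3(BJ)/def2-SVP, B3LYP/def2-SVP//B3LYP-D3(BJ)/def2-SVP raises the barrier, counted from the minimum at the reactant end of the path, by 1.8 kcal/mol, both in electronic energy in the gas phase. Its end points give a -0.3 kcal/mol reaction energy in electronic energy between the minima at the two ends of the path at B3LYP/def2-SVP//B3LYP-D3(BJ)/def2-SVP in the gas phase.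

Next name on my list. This single point yields an 81.8 kcal/mol barrier in electronic energy above the minimum at the reactant end of the path at M06-2X/def2-TZVP//B3LYP-D3(BJ)/def2-SVP in the gas phase. Put beside the geometry's own level, set against B3LYP-D3(BJ)/def2-SVP, M06-2X/def2-TZVP//B3LYP-D3(BJ)/def2-SVP raises the barrier, counted from the minimum at the reactant end of the path, by 1.5 kcal/mol, both in electronic energy in the gas phase. For the two minima I note a -4.8 kcal/mol reaction energy in electronic energy between the minima at the two ends of the path at M06-2X/def2-TZVP//B3LYP-D3(BJ)/def2-SVP in the gas phase.

One name remains. What does it make of the barrier? I get an 83.7 kcal/mol barrier in electronic energy above the minimum at the reactant end of the path at ωB97M-V/def2-TZVP//B3LYP-D3(BJ)/def2-SVP in the gas phase. The ends of the path come with a -5.6 kcal/mol reaction energy in electronic energy between the minima at the two ends of the path at ωB97M-V/def2-TZVP//B3LYP-D3(BJ)/def2-SVP in the gas phase. And the shift of the barrier: set against B3LYP-D3(BJ)/def2-SVP, ωB97M-V/def2-TZVP//B3LYP-D3(BJ)/def2-SVP raises the barrier, counted from the minimum at the reactant end of the path, by 3.3 kcal/mol, both in electronic energy in the gas phase.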